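I read the groups off the drawing. `[C@@H]1([C@H](O)[C@H](N2C=C[C@@H](N)NC2=O)O[C@]1([C:6]#[CH:1])CO)O.C1CCCC([N:2]=[N+:9]=[N-:5])C1>>[C@H]1(C=CN(C(N1)=O)[C@@H]1O[C@@]([c:6]2[n:2](C3CCCCC3)[n:9][n:5][cH:1]2)([C@H]([C@@H]1O)O)CO)N`. C1 carries one hydrogen and no other group. C6 has no hydrogen. It is bonded to a carbon of the five-membered ring that contains one oxygen, and that ring carbon also bears a hydroxymethyl group. N2 bears the cyclohexyl ring. N9 is the middle nitrogen of the azide, with a formal plus charge. N5 is the terminal nitrogen, with a formal minus charge and no substituent.

As drawn, the step is a cycloaddition of an azide to a terminal alkyne that gives the 1,5-triazole.

Now I list what must change. C1-N5 forms. C6-N2 forms. Nothing breaks as drawn, and each partner stays in one piece. In the product, two carbons and three nitrogens make one five-membered ring. N2 keeps the cyclohexyl ring and C6 keeps its ring carbon, so these two groups stand on neighbouring atoms of the new ring.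

That leaves me with questions. Do the two new bonds have the same length at the transition state, or has one come further? How much of the alkyne bond and the two azide bonds remains there? Which partner gives up charge? What is the barrier, and where does the step finish? I take them one at a time. The origin of the energies and structures is a neural network potential, OrbMol v2. The potential was fitted to ωB97M-V/def2-TZVPD. Geometries and energies both include a correction from a small network trained on similar steps at the potential's target DFT level.

I compare the two distances at the transition state. C1-N5 at the saddle, 2.10 Å, and C6-N2, 2.12 Å, are about the same. For comparison, I look at the new ring: it has C1-N5 at 1.35 Å at the product end of the path and a C6-N2 distance of 1.36 Å at the product end of the path.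

Distances alone leave the bonding open, so I turn to bond orders and charges: GFN2-xTB provided both the charges and the Wiberg bond orders. The new bonds appear as C1-N5 with a bond order of 0.30 at the transition state and C6-N2 with a bond order of 0.26. For the bonds of the alkyne and the azide I find C1-C6 with a bond order of 2.56, N2-N9 with a bond order of 1.51 and N9-N5 with a bond order of 2.04.

Now the charge. The cyclohexyl azide has given up electron density at the saddle point, and the substrate has taken up electron density at the saddle point.

I am ready for energies: the measure is gas-phase electronic energy, from the two partners' complex. How high is the climb? The calculation puts it at an activation barrier of 21.9 kcal/mol. And the far side of the step? There I find an energy of reaction of -70.4 kcal/mol between the minima at either end. A single arrangement and conformer of the partners was followed, and a lower one is not ruled out.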